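Start at the reactant end, with the two partners as drawn: the ketene `O=C=C(Cl)Cl` and the alkyne `C#CCC(=O)N(C)C`. With labels on the reacting atoms, the step is `O=[C:8]=[C:3](Cl)Cl.CN(C)C(=O)C[C:6]#[CH:1]>>CN(C)C(=O)C[C:6]1=[CH:1][C:8](=O)[C:3]1(Cl)Cl`. As drawn, from left to right, this step is a [2+2] cycloaddition of a ketene with an alkyne to a cyclobutenone.

Take the ketene. C8 is the carbon that carries the oxygen, and C3 is the carbon that carries the two chlorines. Now take the alkyne. C1 is the terminal carbon with its hydrogen, and C6 is the inner carbon, tied through a methylene group to the dimethylamide group. The product `CN(C)C(=O)C[C:6]1=[CH:1][C:8](=O)[C:3]1(Cl)Cl` has a four-membered ring. Reading the drawing, two bonds form, C3-C6 and C8-C1, and each joins a ketene carbon to an alkyne carbon. C3-C8 drops to a single bond. C1-C6 is a triple bond on the left of the arrow and the double bond of the ring on the right. Nothing leaves: every atom of both reactants ends up in the product. The oxygen stays on C8, the chlorines stay on C3, the hydrogen stays on C1, and the amide arm stays on C6.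

For the numbers that follow, energies are given in electronic energy at B3LYP-D3(BJ)/def2-SVP in the gas phase and a barrier is counted from the complex of the two partners, unless something else is named. Likewise, by bond order is meant the Wiberg bond order in the IAO basis.

On the path, the atoms to watch are C3 with C6 and C8 with C1. In the calculation, at 2% of the stretch of the path in which the bonds change, the electronic energy at B3LYP-D3(BJ)/def2-SVP in the gas phase is 9.4 kcal/mol above the complex of the two partners, with C3-C6 at 3.04 Å (bond order 0.01), C8-C1 at 2.36 Å (0.11).

Where does the transition state lie? The transition state is reached at 16% of the stretch of the path in which the bonds change.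

Is that transition state early or late? Early or late is judged here by the bond orders: on average the two forming bonds have come 24% of their way at the transition state (early under 40%, late over 60%), which makes it early; the place on the way, in per cent of the stretch, is a second measure.

How high is the climb to it? The step has a barrier that comes to 14.4 kcal/mol above the complex of the two partners, in electronic energy at B3LYP-D3(BJ)/def2-SVP in the gas phase. Beside it stands a barrier that comes to 19.0 kcal/mol above the complex of the two partners, in electronic energy at ωB97M-V/def2-TZVP//B3LYP-D3(BJ)/def2-SVP in the gas phase.

Do C3-C6 and C8-C1 change together or one after the other? Along the path C3-C6 lags behind C8-C1. In numbers, C8-C1 reaches half of its change at 18% of the stretch of the path in which the bonds change, and C3-C6 reaches half of its change at 76% of that stretch. The path runs in two stages through a single transition state, with no minimum between them.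

Now turn again to C3-C6 and C8-C1: at 99% of the stretch of the path in which the bonds change, the electronic energy at B3LYP-D3(BJ)/def2-SVP in the gas phase is 15.8 kcal/mol below the complex of the two partners, with C3-C6 at 1.65 Å (bond order 0.90), C8-C1 at 1.48 Å (1.01).

From the point at 99% of that stretch the energy has 36.2 kcal/mol yet to fall to the minimum at the product end of the path. The whole step has a reaction energy of -52.0 kcal/mol between the minima at the two ends of the path, in electronic energy at B3LYP-D3(BJ)/def2-SVP in the gas phase.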